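Which bonds have to be made and broken in the step `N#C[C@@:10]12[CH:5]=[CH:2][C@@H:9]([CH2:1][CH2:4]1)[C:11](C#N)=[C:6]2C#N>>N#C[c:10]1[cH:5][cH:2][cH:9][c:11](C#N)[c:6]1C#N.[CH2:1]=[CH2:4]`, and what sits at the reacting atoms?

The step drawn here, read from left to right, is a retro-Diels-Alder loss of an alkene from a bicyclooctadiene to an arene.

Two bonds have to break, C10-C4 and C9-C1, and no pair of atoms that stands unbonded in the reactant is joined in the products. The reactant is a bicyclic diene with C10 and C9 as its bridgeheads, linked by three bridges of two carbons each: C5 and C2, C6 and C11, C4 and C1. Two of these bridges carry a double bond, C5-C2 and C11-C6, and the third is saturated. C10 bears a cyano group and C9 a hydrogen atom. C6 and C11 each bear a cyano group, and C5 and C2 each bear a hydrogen atom. C4 is a methylene carbon on C10, and C1 is a methylene carbon on C9. One product is ethene, made of C1 and C4 alone, in which C1-C4 rises to a double bond. The other product is a benzene ring with three cyano groups on neighbouring carbons, with C6 flanked by C10 and C11. C10-C5, C10-C6, C2-C9 and C9-C11, single bonds in the reactant, gain double-bond character as ring bonds of this arene. C5-C2 and C11-C6, drawn double in the reactant, are ring bonds of the arene as well.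

The energies are electronic, in the gas phase; each reaction energy is taken between the separate, relaxed molecules of the two sides; one set of geometries, optimised at B3LYP-D3(BJ)/def2-SVP, serves both levels.

This step's reaction energy is 0.6 kcal/mol at B3LYP-D3(BJ)/def2-SVP and 5.2 kcal/mol at ωB97M-V/def2-TZVP: the reaction energy shifts by +4.6 kcal/mol.

Among the 174 steps counted for this class, the shift has a median of +3.6 kcal/mol, eight of ten from +2.5 kcal/mol to +5.3 kcal/mol; this step, one of those counted, lies inside that span.

For a further step of this class, its reaction energy at B3LYP-D3(BJ)/def2-SVP plus 3.6 kcal/mol stands for the one at ωB97M-V/def2-TZVP, with a margin of 1.7 kcal/mol, that span's farthest reach from its median; the margin tells how well the one level can stand in for the other in this class, not how accurate either is.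

Worked on this step, 0.6 kcal/mol plus 3.6 kcal/mol makes 4.2 kcal/mol, against 5.2 kcal/mol at ωB97M-V/def2-TZVP; the difference, 1.0 kcal/mol, is inside the margin; without the median shift the two values lie 4.6 kcal/mol apart.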